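Start with the groups around the reacting atoms, as drawn: `C[C:7](O)([C-:2]=[NH2+:3])[CH2:4]C#N>>C/[C:7](O)=[C:2](/[NH2:3])[CH2:4]C#N`. The bonds that change in this step: a carbon-carbon bond forms, a carbon-carbon bond breaks, a carbon-carbon single bond becomes a double bond and a carbon-nitrogen double bond becomes a single bond; the members of its class, steps that start from one molecule, drawn from a public data set and recomputed here, share this pattern. In the steps of one class the same bonds change and the same ones share an atom; the members have at most 9 non-hydrogen atoms. In the reactant C7 carries four substituents: a methyl group, a hydroxyl group, the methylene carbon C4 and C2. C4 holds two hydrogens and the cyano group. C2 has no hydrogen: it is bonded only to C7 and, by a double bond, to N3, and it bears the formal negative charge. N3 carries two hydrogens and the formal positive charge, and the molecule as a whole is neutral. C4 starts one atom away from C2, with C7 between them. C4-C7 breaks and C4-C2 forms, and at the saddle point C2, C4 and C7 make a three-membered ring with N3 outside it. C7-C2 rises to a double bond, and C2-N3 drops to a single bond. In the product C2 bears the cyanomethyl arm and a neutral amino group, C7 bears the methyl and hydroxyl groups on the new double bond, and both formal charges are gone. The two barriers are taken from the minimum at the reactant end of the path; one level serves throughout, B3LYP-D3(BJ)/def2-SVP in the gas phase, for geometries and harmonic frequencies too; in this class one molecule passes through the saddle point. Zero-point energy is what a molecule's vibrations keep at absolute zero; a barrier takes in its change from starting point to saddle point. This step has an electronic barrier of 34.3 kcal/mol; with zero-point energy it stands at 32.2 kcal/mol: a correction of -2.1 kcal/mol. 114 steps counted for the class: a median correction of -1.7 kcal/mol, four in five between -2.2 kcal/mol and -1.3 kcal/mol; this step's correction lies inside that range. With 1.7 kcal/mol taken off, the electronic barrier met the barrier with zero-point energy within 0.5 kcal/mol in at least four of five counted steps; the same serves for a further step of the class. What the median correction gives here, 32.6 kcal/mol, misses the computed 32.2 kcal/mol by 0.4 kcal/mol: inside the margin.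

How often such an estimate holds was counted on some computed cases of the class; for further cases it may hold less often.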